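The bonds at stake stand in the drawing `c1csc([C:9]#[N+:2][O-:7])c1.C[C:6]1=[CH:8]C1>>C[C@@:6]12C[C@@H:8]1[O:7][N:2]=[C:9]2c1cccs1`: C9-C6 and O7-C8 have to be made, and neither exists in the reactants. C9 is the carbon that carries the thiophene ring, N2 stands between it and O7, and the drawing gives N2 a positive and O7 a negative formal charge. On the other side, C6 carries the methyl group and C8 carries one hydrogen, and the two share the double bond of a three-membered ring. Nothing has to be broken outright, yet C6-C8 drops to a single bond, and C9-N2, drawn triple on the left, stands as a double bond on the right. At the transition state the reacting atoms form a ring of five atoms. The product holds a five-membered ring fused to the three-membered one.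

As drawn, from left to right, this step is a 1,3-dipolar cycloaddition of a nitrile oxide to an alkene.

What number does the height of the saddle point take, and how does that number move with the kind of energy and with the functional applied to the same structures?

Here the level is ωB97M-V/def2-TZVP//B3LYP-D3(BJ)/def2-SVP in the gas phase, energies are told in electronic energy and a barrier is measured from the separated molecules, save where something else is named. The calculation finds a barrier that comes to 11.4 kcal/mol above the separated molecules, in electronic energy at ωB97M-V/def2-TZVP//B3LYP-D3(BJ)/def2-SVP in the gas phase.

Now the kinds of energy, one after the other, for this one saddle point. Zero-point energy enters with a barrier that comes to 12.1 kcal/mol above the separated molecules, in electronic energy with zero-point energy at ωB97M-V/def2-TZVP//B3LYP-D3(BJ)/def2-SVP in the gas phase. Enthalpy brings a barrier that comes to 11.7 kcal/mol above the separated molecules, in enthalpy at ωB97M-V/def2-TZVP//B3LYP-D3(BJ)/def2-SVP in the gas phase. Free energy opens with a barrier that comes to 24.3 kcal/mol above the separated molecules, in free energy (harmonic, 1 atm) at ωB97M-V/def2-TZVP//B3LYP-D3(BJ)/def2-SVP in the gas phase. The comparison can also be made on the energies of the optimisation itself. At B3LYP-D3(BJ)/def2-SVP in the gas phase, free energy (harmonic, 1 atm) in place of electronic energy raises the barrier, counted from the separated molecules, by 12.9 kcal/mol.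

The treatment of low modes after Grimme places the entropy of each vibration between that of a harmonic oscillator and that of a free rotor, the closer to the rotor the softer the vibration, and leaves zero-point energy and enthalpy harmonic. With that treatment the saddle point carries a barrier that comes to 25.1 kcal/mol above the separated molecules, in free energy (low modes after Grimme, 1 atm) at ωB97M-V/def2-TZVP//B3LYP-D3(BJ)/def2-SVP in the gas phase. The standard state comes last on this line. Harmonic vibrations then give a barrier that comes to 22.4 kcal/mol above the separated molecules, in free energy (harmonic, 1 M) at ωB97M-V/def2-TZVP//B3LYP-D3(BJ)/def2-SVP in the gas phase. The Grimme treatment gives a barrier that comes to 23.2 kcal/mol above the separated molecules, in free energy (low modes after Grimme, 1 M) at ωB97M-V/def2-TZVP//B3LYP-D3(BJ)/def2-SVP in the gas phase.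

The structures now stay as they are while the functional and basis set change. Level after level on the same structures (the saddle point and the minima on both sides, from B3LYP-D3(BJ)/def2-SVP), the barrier in electronic energy above the separated molecules in the gas phase reads 7.5 kcal/mol at B3LYP-D3(BJ)/def2-SVP, 12.3 kcal/mol at M06-2X/6-311+G(d,p), 13.7 kcal/mol at ωB97X-D/def2-TZVP and 11.4 kcal/mol at ωB97M-V/def2-TZVP. Each value can then be set against the functional that produced the geometry. With B3LYP-D3(BJ)/def2-SVP as the reference, M06-2X/6-311+G(d,p)//B3LYP-D3(BJ)/def2-SVP gives a barrier, counted from the separated molecules, that is 4.8 kcal/mol higher, in electronic energy in the gas phase. Its partner in this comparison is the next functional: with B3LYP-D3(BJ)/def2-SVP as the reference, ωB97X-D/def2-TZVP//B3LYP-D3(BJ)/def2-SVP gives a barrier, counted from the separated molecules, that is 6.2 kcal/mol higher, in electronic energy in the gas phase.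

Where does the path lead once it has crossed the saddle point? The step ends with a -68.7 kcal/mol reaction energy between the minima at the two ends of the path, in electronic energy at ωB97M-V/def2-TZVP//B3LYP-D3(BJ)/def2-SVP in the gas phase. It also carries a -59.5 kcal/mol reaction energy between the minima at the two ends of the path, in electronic energy at B3LYP-D3(BJ)/def2-SVP in the gas phase.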